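`CO[C@H:6]1[CH:7]=[C:9](C(=O)N(C)C)[C:2]1=O>>CO/[CH:6]=[CH:7]/[C:9](C(=O)N(C)C)=[C:2]=O`

`CO[C:9]1=[CH:7][C@@H:6](OC)[C:2]1=O>>CO[C:9](/[CH:7]=[CH:6]/OC)=[C:2]=O`

Read from left to right, both reactions drawn here are of one class: each is an electrocyclic ring opening of a cyclobutenone to a vinylketene.

One change between the two structures: the group on C9. In the dimethylcarbamoyl member, C9 carries a dimethylcarbamoyl group, attached through its carbonyl carbon; in the methoxy member, C9 carries a methoxy group, attached through its oxygen. The rest of the two structures is the same.

Each reactant is a four-membered carbon ring with a ketone carbonyl, one ring double bond and one stereocentre bearing a methoxy group and a hydrogen. Ring map for later: C2 is the carbonyl carbon, C6 the stereocentre, C7 the ring carbon with a hydrogen, and C9 the substituted alkene carbon. C2 is joined to both C6 and C9.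

In both members, C2-C6 breaks and no bond forms, so the ring opens. C2-C9 rises to a double bond, C7-C6 rises to a double bond, and C9-C7 drops to a single bond.

The varied group sits on C9, which stays bonded to the same three neighbours. C9 is next to C2, one end of the breaking bond.

Each product is an open-chain vinylketene. C2 is the ketene carbon, double-bonded to its oxygen and to C9. C9 holds the varied group and C7, and the methoxy group from the stereocentre stays on C6.

Either member's barrier starts from the reactant at its lowest located minimum; a gap is called only where it is larger than 1.0 kcal/mol; electronic energy and the gas phase hold for every barrier here; no structure is optimised anew for either level: the geometries are those of B3LYP-D3(BJ)/def2-SVP.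

The barriers at B3LYP/def2-SVP are 20.9 kcal/mol for the dimethylcarbamoyl member and 25.8 kcal/mol for the methoxy member; the gap is 4.9 kcal/mol, and the lower barrier is the dimethylcarbamoyl member's.

The dimethylcarbamoyl member's barrier stands at 20.2 kcal/mol and the methoxy member's at 25.3 kcal/mol at B3LYP-D3(BJ)/def2-SVP; the dimethylcarbamoyl member's is the lower by 5.1 kcal/mol.

The change from B3LYP/def2-SVP to B3LYP-D3(BJ)/def2-SVP moves the dimethylcarbamoyl member's barrier by -0.7 kcal/mol and the methoxy member's by -0.5 kcal/mol; the methoxy member's barrier less the dimethylcarbamoyl member's makes a gap of +4.9 kcal/mol before the change and of +5.1 kcal/mol after, a move of 0.2 kcal/mol.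

Taking the counted pairs of the class together, 350 pairs of 307 reactions, by size, the median move is 0.6 kcal/mol for a barrier and 0.3 kcal/mol for a gap, and eight gaps of ten move by 0.7 kcal/mol or less; of the 221 pairs whose gap is called at B3LYP/def2-SVP, the order is kept at B3LYP-D3(BJ)/def2-SVP by 211, turned round by none and too close to call for 10; the count holds this pair too.

If a further pair of this class is in question, take the gap at B3LYP/def2-SVP as the estimate of the gap at B3LYP-D3(BJ)/def2-SVP, usually to within 0.7 kcal/mol; a barrier by itself moves by 0.6 kcal/mol in the median, at least twice as far as a gap (0.3 kcal/mol); these numbers leave aside how near either level comes to the truth.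

Here the gap moves by 0.2 kcal/mol and so lies within the 0.7 kcal/mol that eight of ten keep; the dimethylcarbamoyl member has the lower barrier at B3LYP/def2-SVP and at B3LYP-D3(BJ)/def2-SVP alike: the order holds.

How often such an estimate holds was counted on some computed cases of the class; for further cases it may hold less often.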